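`FC(F)(F)[C:9]([CH:2]=[CH2:4])=[CH2:6].O=C1C=C(F)C(=O)[CH:7]=[CH:8]1>>O=C1C=C(F)C(=O)[C@@H:7]2[CH2:6][C:9](C(F)(F)F)=[CH:2][CH2:4][C@H:8]12`

`C[C:9]([CH:2]=[CH2:4])=[CH2:6].O=C1C=C(F)C(=O)[CH:7]=[CH:8]1>>C[C:9]1=[CH:2][CH2:4][C@H:8]2C(=O)C=C(F)C(=O)[C@H:7]2[CH2:6]1`

Each of the two reactions drawn here, read from left to right, is a Diels-Alder reaction.

One group changes between these two drawings: C9 of the diene carries a trifluoromethyl group in the trifluoromethyl member and a methyl group in the methyl member. In each member the diene is a chain of four carbons, C6, C9, C2 and C4, with double bonds at C9-C6 and C4-C2 and a single bond at C2-C9. C4 and C6 are its two methylene ends. The partner is the same molecule in both members: a benzoquinone, a six-membered ring with two carbonyl groups opposite each other and one fluorine. Its ring double bond C8-C7 carries only hydrogens; the fluorine stands on the other ring double bond, which stays as drawn.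

In both members two bonds form, C4-C8 and C6-C7, and no bond breaks outright. C4-C2, C9-C6 and C8-C7 drop to single bonds, and C2-C9 rises to a double bond. The changed group sits on C9, which forms no new bond of its own and stands next to C6, which forms one.

Each product has two six-membered rings sharing C8-C7: the quinone ring, with both carbonyl groups and the fluorine-bearing double bond still in place, and a new ring of C4, C8, C7, C6, C9 and C2. That new ring holds one double bond, C2-C9, with the changed group on C9.

The geometries come from B3LYP-D3(BJ)/def2-SVP for both levels; no lower barrier is named where the two lie within 1.0 kcal/mol; the kind of energy and the medium stay the same throughout: electronic energy, in the gas phase; either member's barrier starts from the separated molecules. Each member's transition state is the exo one; the endo paths are not compared here.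

The trifluoromethyl member comes to a barrier of 8.2 kcal/mol at B3LYP-D3(BJ)/def2-SVP, the methyl member to one of 9.3 kcal/mol; the trifluoromethyl member's is the lower by 1.1 kcal/mol.

The trifluoromethyl member's barrier stands at 15.0 kcal/mol and the methyl member's at 16.0 kcal/mol at ωB97M-V/def2-TZVP; the gap, 1.0 kcal/mol, is too close to call.

The change from B3LYP-D3(BJ)/def2-SVP to ωB97M-V/def2-TZVP moves the trifluoromethyl member's barrier by +6.8 kcal/mol and the methyl member's by +6.7 kcal/mol; the gap, the methyl member's barrier less the trifluoromethyl member's, goes from +1.1 kcal/mol to +1.0 kcal/mol: a move of 0.1 kcal/mol.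

Across 3,504 counted pairs of 3,747 reactions in this class, a gap moves by 0.4 kcal/mol in the median where a barrier moves by 6.8 kcal/mol (sizes alone), and by 0.8 kcal/mol or less in eight pairs of ten; where the gap is called at B3LYP-D3(BJ)/def2-SVP, in 2,050 pairs, the order holds at ωB97M-V/def2-TZVP in 1,708, turns in 3 and is too close to call in 339; this pair is one of those counted.

Should a further pair of this class come up, the gap at ωB97M-V/def2-TZVP is estimated as the gap at B3LYP-D3(BJ)/def2-SVP, plus or minus 0.8 kcal/mol in eight cases of ten; the barriers themselves move at least twice as far: 6.8 kcal/mol in the median against 0.4 kcal/mol; how true either level is lies outside these numbers.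

For this pair the gap's move is 0.1 kcal/mol: within the 0.8 kcal/mol of eight in ten; the order of the two is called at B3LYP-D3(BJ)/def2-SVP and too close to call at ωB97M-V/def2-TZVP.

How often such an estimate holds was counted on some computed cases of the class; for further cases it may hold less often.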